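Which bonds have to be made and which broken in `CC(C)[C@@:4]1(C)[CH:2]=[CH:8][C:6]1=O>>CC(C)/[C:4](C)=[CH:2]\[CH:8]=[C:6]=O`? Read the labels. C6-C4 breaks, and it is the one bond drawn as lost; no pair of atoms that stands apart on the left is joined on the right. C2-C4 rises to a double bond. C6-C8 rises to a double bond. C8-C2 drops to a single bond. On the left, C4, C2, C8 and C6 make up a four-membered ring; on the right, the same four atoms stand in an open chain. C4 carries a methyl group and an isopropyl group on both sides, and C6 keeps its oxygen, ending with two double bonds, one to C8 and one to that oxygen. As drawn, from left to right, this step is an electrocyclic ring opening of a cyclobutenone to a vinylketene.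

None of this reading gives an energy. What has to be known before a barrier means anything? The geometries, to begin with: the saddle point and the minima on both sides were optimised at B3LYP-D3(BJ)/def2-SVP, and every other level named here is a single point on those geometries. Three questions then stand open. How high is the saddle point above the reactant? Does the reaction energy carry the same sign at each level? And how far does a single-point number lie from the number at the level of the geometries? The level is B3LYP-D3(BJ)/def2-SVP in the gas phase and the energies are given in electronic energy, unless something else is named; a barrier is counted from the reactant at its lowest located minimum.

Start with the height. The reactant faces a barrier above the reactant at its lowest located minimum, in electronic energy at B3LYP-D3(BJ)/def2-SVP in the gas phase that comes to 28.0 kcal/mol. The second level keeps the functional and swaps the basis set. On the same saddle point the calculation has a barrier above the reactant at its lowest located minimum, in electronic energy at B3LYP-D3(BJ)/def2-TZVP//B3LYP-D3(BJ)/def2-SVP in the gas phase that comes to 26.4 kcal/mol. The third level swaps the functional and keeps the basis set of the second. Here the saddle point stands at a barrier above the reactant at its lowest located minimum, in electronic energy at ωB97M-V/def2-TZVP//B3LYP-D3(BJ)/def2-SVP in the gas phase that comes to 31.4 kcal/mol.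

Now the other end of the path: what separates the ring from the open chain? The calculation arrives at a -5.7 kcal/mol reaction energy between the reactant and the product, each at its lowest located minimum, in electronic energy at B3LYP-D3(BJ)/def2-SVP in the gas phase. The second level brings a -8.5 kcal/mol reaction energy between the reactant and the product, each at its lowest located minimum, in electronic energy at B3LYP-D3(BJ)/def2-TZVP//B3LYP-D3(BJ)/def2-SVP in the gas phase. The third level brings a -2.6 kcal/mol reaction energy between the reactant and the product, each at its lowest located minimum, in electronic energy at ωB97M-V/def2-TZVP//B3LYP-D3(BJ)/def2-SVP in the gas phase.

That leaves the last question, asked of the barrier, in the same order of levels. In electronic energy in the gas phase, the change from B3LYP-D3(BJ)/def2-SVP to B3LYP-D3(BJ)/def2-TZVP//B3LYP-D3(BJ)/def2-SVP lowers the barrier, counted from the reactant at its lowest located minimum, by 1.6 kcal/mol. For the third level, in electronic energy in the gas phase, the change from B3LYP-D3(BJ)/def2-SVP to ωB97M-V/def2-TZVP//B3LYP-D3(BJ)/def2-SVP raises the barrier, counted from the reactant at its lowest located minimum, by 3.4 kcal/mol.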